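`[H]/[C-:4]=[N+:2](C)\N=C(\C)N.[H][H]`

Question: how does dihydrogen add to the carbon C4 of `[H]/[C-]=[N+](C)\N=C(\C)N`, and in what sequence do the bonds change on the way to `C/C(N)=N/N(C)C`?

Start from the structures as drawn. The labelled reaction is `[H]/[C-:4]=[N+:2](C)\N=C(\C)N.[H][H]>>C/C(N)=N/[N:2](C)[CH3:4]`. C4 carries one hydrogen and a formal negative charge, and it is drawn with a double bond to N2, which carries the formal positive charge. N2 also bears a methyl group and is bonded to a further nitrogen. That nitrogen is doubly bonded to a carbon that holds a methyl group and an amino group. The other reactant is `[H][H]`, whose two atoms are Ha and Hb. In the product C4 has become a methyl carbon on a neutral N2, and both Ha and Hb sit on it. Reading the two sides against each other gives the list of changes. C4-Ha forms. C4-Hb forms. Ha-Hb breaks. C4-N2 drops to a single bond. The three atoms C4, Ha and Hb make a ring at the transition state, and N2 stands outside that ring.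

Three things are open. Do the two hydrogens reach C4 alike, or one after the other? Where on the path does the transition state lie? How high is the barrier?

Two conventions are needed for the walk along the path: bond orders are Wiberg bond orders in the IAO basis, and unless something else is named, an energy here is an electronic energy at B3LYP-D3(BJ)/def2-SVP in the gas phase, and a barrier is counted from the complex of the two partners.

The place to look on the reactant side is the triangle of C4, Ha and Hb, with attention to the two distances from carbon to hydrogen. The calculation finds that 26% into the stretch of the path in which the bonds change, the electronic energy at B3LYP-D3(BJ)/def2-SVP in the gas phase stands at 6.3 kcal/mol above the complex of the two partners; C4-Ha is 2.29 Å long (bond order 0.16), C4-Hb is 1.57 Å long (0.26), Ha-Hb is 0.86 Å long (0.71).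

Next comes the position of the saddle point. In the calculation the transition state lies at 47% of the stretch of the path in which the bonds change. Its height comes out as an 11.9 kcal/mol barrier in electronic energy above the complex of the two partners at B3LYP-D3(BJ)/def2-SVP in the gas phase. On the same geometries, the second method gives a 20.2 kcal/mol barrier in electronic energy above the complex of the two partners at ωB97M-V/def2-TZVP//B3LYP-D3(BJ)/def2-SVP in the gas phase.

How do the two new bonds to C4 compare in their timing? As for the sequence, along the path C4-Hb changes before C4-Ha.

What remains to be looked at is the product end, where both hydrogens are to be found on C4 and the question is how each of the two bonds to carbon stands there. At that end of the computed path, 97% into the stretch of the path in which the bonds change, the electronic energy at B3LYP-D3(BJ)/def2-SVP in the gas phase stands at 31.3 kcal/mol below the complex of the two partners; C4-Ha is 1.43 Å long (bond order 0.76), C4-Hb is 1.10 Å long (0.95), Ha-Hb is 1.76 Å long (0.00).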